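Take the structures as drawn: `CCC[C:6]1=[C:7](C)[CH2:1]O[CH2:9]1>>CCC[c:6]1[c:7](C)[cH:1]o[cH:9]1.[H][H]`. C1 and C9 are the two ring methylene carbons, and the ring oxygen stands between them. C1 is bonded to C7, which carries the methyl group; C9 is bonded to C6, which carries the propyl group. H1 sits on C1 and H9 sits on C9, and these two hydrogens leave as one molecule. So H1-C1 breaks, C9-H9 breaks and H1-H9 forms. In the same step C1-C7 gains double-bond character, C6-C9 gains double-bond character and C7-C6 drops to a single bond. The step drawn here, read from left to right, is a loss of dihydrogen from a five-membered ring (a 1,4-elimination across the ring).

What has to be known? How high is the saddle point between these two ends, and what exactly is being quoted when somebody names one number for that height? A convention has to come before any number. Unless something else is named, barriers are counted from the reactant at its lowest located minimum and given in electronic energy, in the gas phase, at ωB97M-V/def2-TZVP//B3LYP-D3(BJ)/def2-SVP. On those terms the calculation finds a barrier that comes to 55.2 kcal/mol above the reactant at its lowest located minimum, in electronic energy at ωB97M-V/def2-TZVP//B3LYP-D3(BJ)/def2-SVP in the gas phase.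

Is a bare electronic energy enough? Vibrations are missing from that figure. What do they bring? The step then has a barrier that comes to 50.6 kcal/mol above the reactant at its lowest located minimum, in electronic energy with zero-point energy at ωB97M-V/def2-TZVP//B3LYP-D3(BJ)/def2-SVP in the gas phase.

What of heat? The enthalpy of activation is the enthalpy of the saddle point minus the enthalpy of the reactant. Here the step shows a barrier that comes to 50.2 kcal/mol above the reactant at its lowest located minimum, in enthalpy at ωB97M-V/def2-TZVP//B3LYP-D3(BJ)/def2-SVP in the gas phase.

What does free energy say, with the vibrations treated as harmonic? The calculation reports a barrier that comes to 51.1 kcal/mol above the reactant at its lowest located minimum, in free energy (harmonic, 1 atm) at ωB97M-V/def2-TZVP//B3LYP-D3(BJ)/def2-SVP in the gas phase. Does the treatment of the low modes matter? With that treatment the step has a barrier that comes to 51.1 kcal/mol above the reactant at its lowest located minimum, in free energy (low modes after Grimme, 1 atm) at ωB97M-V/def2-TZVP//B3LYP-D3(BJ)/def2-SVP in the gas phase.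

And the standard state? For harmonic vibrations the step shows a barrier that comes to 51.1 kcal/mol above the reactant at its lowest located minimum, in free energy (harmonic, 1 M) at ωB97M-V/def2-TZVP//B3LYP-D3(BJ)/def2-SVP in the gas phase. For the treated low modes the step has a barrier that comes to 51.1 kcal/mol above the reactant at its lowest located minimum, in free energy (low modes after Grimme, 1 M) at ωB97M-V/def2-TZVP//B3LYP-D3(BJ)/def2-SVP in the gas phase.

From where is the count made? Every figure so far starts from the reactant at its lowest located minimum. The path has a minimum of its own at the reactant end, and that is a separate starting point. Here the step shows a barrier that comes to 54.4 kcal/mol above the minimum at the reactant end of the path, in electronic energy at ωB97M-V/def2-TZVP//B3LYP-D3(BJ)/def2-SVP in the gas phase.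

Where does the step lead? It ends at `CCCc1cocc1C` and `[H][H]`. The step has a reaction energy that comes to 12.3 kcal/mol between the minima at the two ends of the path, in electronic energy at B3LYP-D3(BJ)/def2-SVP in the gas phase. The step shows a reaction energy that comes to 14.1 kcal/mol between the minima at the two ends of the path, in electronic energy at ωB97M-V/def2-TZVP//B3LYP-D3(BJ)/def2-SVP in the gas phase.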